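I look at the drawing before anything else: `Cl[C:4][CH2:3]c1ccco1>>Cl/[CH:4]=[CH:3]/c1ccco1`. C4 carries a chlorine atom and is joined to C3. Those are its only two bonds, and it has no hydrogen. C3 carries the furan ring, H3 and one further hydrogen. The ring is five-membered, holds one oxygen, and is drawn unchanged on both sides. Now the right-hand side. C4 carries chlorine and the former H3. C3 carries the ring and its remaining hydrogen. So H3 has moved to the neighbouring carbon. H3-C3 breaks. H3-C4 forms. C3-C4 rises to a double bond. That is the whole change I can read off.

The step drawn here, read from left to right, is a 1,2-shift of hydrogen in a singlet carbene.

Four things stay open. How high is the saddle point between these two ends? From which starting point do I count that height? How does the number move when the method changes on fixed structures? Where does the step end in energy?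

I take the height now. I need a convention before I write any energy down. The level is ωB97M-V/def2-TZVP//B3LYP-D3(BJ)/def2-SVP in the gas phase and the energies are given in electronic energy, unless something else is named; a barrier is counted from the reactant at its lowest located minimum. The climb to the saddle point comes out as a barrier of 8.6 kcal/mol in electronic energy above the reactant at its lowest located minimum at ωB97M-V/def2-TZVP//B3LYP-D3(BJ)/def2-SVP in the gas phase.

Next, the starting point. This is one molecule, with no partner to separate from. The path itself still offers a second place to start. I switch to it now. The same saddle point also carries a barrier of 8.2 kcal/mol in electronic energy above the minimum at the reactant end of the path at ωB97M-V/def2-TZVP//B3LYP-D3(BJ)/def2-SVP in the gas phase.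

Now the method. I line the values up in one row. Keeping the structures of the saddle point and of the minima on both sides as B3LYP-D3(BJ)/def2-SVP gave them, the barrier in electronic energy above the reactant at its lowest located minimum in the gas phase is 8.3 kcal/mol at B3LYP-D3(BJ)/def2-SVP, 8.7 kcal/mol at B3LYP-D3(BJ)/def2-TZVP, 8.0 kcal/mol at M06-2X/6-31G(d), 6.7 kcal/mol at PBE0-D3(BJ)/def2-TZVP and 8.6 kcal/mol at ωB97M-V/def2-TZVP. I go through the shifts one at a time. For the first comparison, going from B3LYP-D3(BJ)/def2-SVP to B3LYP-D3(BJ)/def2-TZVP//B3LYP-D3(BJ)/def2-SVP, in electronic energy in the gas phase, moves the barrier, counted from the reactant at its lowest located minimum, by 0.4 kcal/mol, which counts as about the same. For the second, going from B3LYP-D3(BJ)/def2-SVP to M06-2X/6-31G(d)//B3LYP-D3(BJ)/def2-SVP, in electronic energy in the gas phase, moves the barrier, counted from the reactant at its lowest located minimum, by 0.3 kcal/mol, which counts as about the same. For the third, going from B3LYP-D3(BJ)/def2-SVP to PBE0-D3(BJ)/def2-TZVP//B3LYP-D3(BJ)/def2-SVP, in electronic energy in the gas phase, lowers the barrier, counted from the reactant at its lowest located minimum, by 1.6 kcal/mol.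

Last, where the step leads. The step has a -65.9 kcal/mol reaction energy in electronic energy between the minima at the two ends of the path at B3LYP-D3(BJ)/def2-SVP in the gas phase. The step also has a -60.5 kcal/mol reaction energy in electronic energy between the minima at the two ends of the path at ωB97M-V/def2-TZVP//B3LYP-D3(BJ)/def2-SVP in the gas phase.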